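`CC(C)(C)[C@@H:4]1[C:8](C)=[CH:9][O:3]1`

A tert-butyl group sits on C4 and a methyl group on C8 in the step `CC(C)(C)[C@@H:4]1[C:8](C)=[CH:9][O:3]1>>CC(C)(C)/[CH:4]=[C:8](\C)[CH:9]=[O:3]`. As drawn, from left to right, this step is a four-electron ring opening of a 2H-oxete.

The reactant `CC(C)(C)[C@@H:4]1[C:8](C)=[CH:9][O:3]1` is built on one four-membered ring of three carbons and one oxygen, with one carbon-carbon double bond inside the ring. Going round the ring, the atoms are O3, C4, C8 and C9, and C9 closes back onto O3. C4 is the saturated ring carbon: it carries O3, C8, the tert-butyl group and one hydrogen, and it is the one stereocentre of the molecule. C8 carries no hydrogen; its neighbours are C4, C9 and the methyl group. C9 carries one hydrogen and is joined to C8 by the ring double bond. O3 has only its two ring bonds, to C4 and to C9, and the molecule bears no formal charge.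

Four bonds change, all of them among these four ring atoms, and each hydrogen stays on its carbon. O3-C4 breaks, and with it the ring is lost. O3-C9 rises to a double bond. C8-C4 rises to a double bond. C9-C8 drops to a single bond. The product `CC(C)(C)/[CH:4]=[C:8](\C)[CH:9]=[O:3]` is an open-chain aldehyde: C9 now bears the carbonyl oxygen O3 and its hydrogen, and the new double bond places the tert-butyl group of C4 on the same side as the methyl group of C8. The stereocentre is gone.

Counted from the reactant at its lowest located minimum: electronic energies, gas phase, geometries from B3LYP-D3(BJ)/def2-SVP throughout. +3.0 kcal/mol: by so much this step's barrier moves from B3LYP-D3(BJ)/def2-SVP, 25.6 kcal/mol, to ωB97M-V/def2-TZVP, 28.6 kcal/mol. That move has a median of +3.3 kcal/mol in its class (206 steps computed alike) and runs from +2.5 kcal/mol to +4.7 kcal/mol in eight of ten: this step lies inside that span. Add the class's median to a barrier at B3LYP-D3(BJ)/def2-SVP: in eight of ten or more of these steps the sum lay within 1.4 kcal/mol of the barrier at ωB97M-V/def2-TZVP; on a next step of the class allow for as much. On this step itself 25.6 kcal/mol with the median added gives 28.9 kcal/mol, 0.3 kcal/mol from the 28.6 kcal/mol at ωB97M-V/def2-TZVP: within that allowance.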